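`O=[N+]([O-])c1ccc([C:3]#[N+:7][O-:6])cc1.C[C:8]1=[CH:1]C1>>C[C@@:8]12C[C@@H:1]1[C:3](c1ccc([N+](=O)[O-])cc1)=[N:7][O:6]2`

`[CH:3]#[N+:7][O-:6].C[C:8]1=[CH:1]C1>>C[C@:8]12C[C@H:1]1[CH:3]=[N:7][O:6]2`

The two reactions shown share their class: either one, taken from left to right as drawn, is a 1,3-dipolar cycloaddition of a nitrile oxide to an alkene.

A single change separates the two structures: the 4-nitrophenyl member bears a 4-nitrophenyl group on C3, and the hydrogen member bears a hydrogen atom there. The left-hand side of each reaction holds two separate molecules. One is the nitrile oxide, in which C3 is triply bonded to N7 and N7 is bonded to O6, with a formal positive charge on N7 and a formal negative charge on O6. The other is a three-membered carbon ring with a double bond between C1 and C8 and a methyl group on C8. The right-hand side holds one bicyclic molecule: a five-membered ring of C3, N7, O6, C8 and C1, fused to the three-membered ring along C1-C8. It has two bonds that the left-hand side lacks, C3-C1 and O6-C8. No bond between labelled atoms is gone. C3-N7 is triple on the left-hand side and double on the right-hand side; C1-C8 is double on the left-hand side and single on the right-hand side. The formal charges on N7 and O6 are absent on the right-hand side. On both sides the changed group stands directly on C3, an atom whose bonds change. Within the 4-nitrophenyl group, the nitro group stands para to the ring carbon attached to C3.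

The same structures, those optimised in the gas phase, are used in both media; two reaction energies within 1.0 kcal/mol of each other are too close to call; otherwise the more negative one is named as the lower; what is compared throughout is the electronic reaction energy at B3LYP-D3(BJ)/def2-SVP; one definition serves both members: right-hand side less left-hand side, taken between the separate, relaxed molecules of the two sides.

Taken in the gas phase, the reaction energy is -69.9 kcal/mol in the 4-nitrophenyl member's case and -67.8 kcal/mol in the hydrogen member's, so that the 4-nitrophenyl member lies 2.1 kcal/mol lower.

For the reaction energy in a conductor-like polarizable continuum model of toluene the calculation returns -70.0 kcal/mol for the 4-nitrophenyl member and -67.9 kcal/mol for the hydrogen member; the difference comes to 2.1 kcal/mol, and the lower value belongs to the 4-nitrophenyl member.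

The difference, the hydrogen member's reaction energy less the 4-nitrophenyl member's, is itself a reaction energy: that of a formal exchange, the hydrogen member's reaction run forwards and the 4-nitrophenyl member's run backwards.

From the gas phase to the conductor-like model of toluene, -0.1 kcal/mol is the shift of the 4-nitrophenyl member's reaction energy and -0.1 kcal/mol that of the hydrogen member's: the difference stays at +2.1 kcal/mol, the same to the tenth.

In this class, where 865 pairs of 961 reactions are counted, the median sizes are 0.4 kcal/mol for the shift of a reaction energy and 0.3 kcal/mol for the change of a difference; in eight pairs out of ten the change stays at 0.7 kcal/mol or less; for the 624 pairs that can be ranked in the gas phase, the ranking in the conductor-like model of toluene is the same in 589, reversed in none and too close to call in 35; this pair is part of that count.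

Given a further pair from this class, the difference in the gas phase serves as the estimate in the conductor-like model of toluene, to within 0.7 kcal/mol eight times out of ten; the ranking is kept in 589 of 624 ranked pairs; one reaction energy alone shifts by 0.4 kcal/mol in the median, more than the 0.3 kcal/mol of a difference but short of double; the counts compare one setting with the other and give no verdict on the continuum model.

The rule holds exactly here: the difference is the same to the tenth at both settings; the 4-nitrophenyl member stays the lower member, in the gas phase and in the conductor-like model of toluene.

How often such an estimate holds was counted on some computed cases of the class; for further cases it may hold less often.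

On the same geometries the more reliable ωB97M-V/def2-TZVP gives gas-phase reaction energies of -76.9 kcal/mol for the 4-nitrophenyl member and -74.3 kcal/mol for the hydrogen member.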